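`C[S@@:2]([CH2:8][C:4](c1ccccc1Cl)=[CH2:7])=[O:3]`

C7-O3 forms and C8-S2 breaks in the reaction `C[S@@:2]([CH2:8][C:4](c1ccccc1Cl)=[CH2:7])=[O:3]>>C[S:2][O:3][CH2:7][C:4](c1ccccc1Cl)=[CH2:8]`. The step drawn here, read from left to right, is a [2,3]-sigmatropic rearrangement of an allylic sulfoxide or selenoxide (the Mislow-Evans type). The reactant, `[CH2:7]=[C:4]([CH2:8][S@:2](C)=[O:3])c1ccccc1Cl`, is a sulfoxide whose sulfur, S2, carries three groups as drawn: a methyl group, the oxygen O3 through a double bond, and the methylene carbon C8. This sulfur is drawn as a stereocentre. C8 is joined to C4, an alkene carbon, and C4 carries two other groups: an ortho-chlorophenyl ring and, through a double bond, the terminal methylene carbon C7. The chlorine stands on the ring carbon next to the one bonded to C4. Read along the skeleton, the atoms O3, S2, C8, C4 and C7 make an open chain of five atoms, so the two atoms to be joined, O3 and C7, stand at its two ends. C7-O3 is the new carbon-oxygen bond, and C8-S2 is the carbon-sulfur bond that is lost. C4-C8 rises to a double bond, C7-C4 drops to a single bond, and S2-O3 drops to a single bond. At the saddle point the reacting atoms S2, O3, C7, C4 and C8 form a ring of five atoms. In the product, `[CH2:8]=[C:4]([CH2:7][O:3][S:2]C)c1ccccc1Cl`, a sulfenate ester, S2 bears the methyl group and O3 and has no stereo mark, O3 links S2 to C7, and C4 keeps the ortho-chlorophenyl ring between the methylene carbons C7 and C8, with C8 now the alkene end. Both barriers count from the reactant at its lowest located minimum, at B3LYP-D3(BJ)/def2-SVP in the gas phase, with geometries and harmonic frequencies of that level; in this class one molecule passes through the saddle point. Zero-point energy is what a molecule's vibrations keep at absolute zero; a barrier takes in its change from starting point to saddle point. The barrier goes from 13.1 kcal/mol in electronic energy to 12.5 kcal/mol with zero-point energy: by -0.6 kcal/mol. In the 114 reactions counted for this class the median correction is -0.7 kcal/mol, four in five from -1.0 kcal/mol to -0.5 kcal/mol. Among these reactions a correction of -0.7 kcal/mol brought the electronic barrier to the one with zero-point energy, within a margin of 0.3 kcal/mol, in at least four cases in five. Here: 13.1 kcal/mol less 0.7 kcal/mol leaves 12.4 kcal/mol, against 12.5 kcal/mol computed: 0.1 kcal/mol apart, inside the margin. This step's electronic barrier is better taken from ωB97M-V/def2-TZVP, which on the same geometries gives 25.8 kcal/mol.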